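`Cc1cc([C:1](CSc2nnnn2C2CC2)=[O:4])c(C)n1C1CC1.[RuH:6]<-1<-2<-3<-4<-5<-6(<-[cH]7[cH]2[cH]3[cH]6[cH]4[cH]75)[N](S(=O)(c2ccc(cc2)C)=O)CC[NH2:5]1`

Next to Ru6 sit the hydride H6 and the amine N5 with its proton H5, while the ketone partner holds C1 and O4. Here is the step: `Cc1cc([C:1](CSc2nnnn2C2CC2)=[O:4])c(C)n1C1CC1.[RuH:6]<-1<-2<-3<-4<-5<-6(<-[cH]7[cH]2[cH]3[cH]6[cH]4[cH]75)[N](S(=O)(c2ccc(cc2)C)=O)CC[NH2:5]1>>Cc1cc([C@@H:1](CSc2nnnn2C2CC2)[OH:4])c(C)n1C1CC1.[Ru:6]<-1<-2<-3<-4<-56([NH:5]CC[N]6S(c6ccc(C)cc6)(=O)=O)<-[cH]6[cH]1[cH]2[cH]3[cH]5[cH]46`. In the starting complex Ru6 holds benzene and a tosylated ethylenediamine. An arrow in the drawing shows a ligand atom that lends electrons to the metal, and neighbouring carbons with arrows are held side-on as one unit. On the other molecule, C1 carries a pyrrole ring with methyl groups and a cyclopropyl group on its nitrogen, plus a methylene leading through sulfur to a tetrazole ring. What happens here is a transfer of two hydrogens, one from ruthenium and one from nitrogen, to a carbonyl group. By the drawing, C1-H6 and O4-H5 form, and Ru6-H6 and N5-H5 break. At the start and at the end the two drawn molecules lie together as a single complex. Behind both energies and geometries stands OrbMol v2, which is a neural network potential. In the arrangement computed, the aromatic ring on C1 points away from the ring ligand of Ru6.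

Given the kind of step, the drawing and a short note on the start, and no number, the forecaster pictured an outer-sphere transfer in which the ketone never touched Ru6, as one concerted but uneven event, with the hydride moving ahead of the proton and H5 still mostly on N5 at the saddle. It judged that the tosyl group made the other nitrogen a poor donor, leaving the metal fairly electrophilic and its hydride only moderately strong, though that same group stabilised the amido product. Benzene looked like a modest donor, with no attractive contact from the aryl ring to help. The electron-rich pyrrole, conjugated with the carbonyl, seemed to dull C1 and to charge a cost on reduction, the sulfur-bearing methylene offsetting this only partly and the ortho methyl adding twist and crowding. Starting from a hydrogen-bonded minimum, it settled on a moderate barrier, and it called the step slightly uphill, a strong metal hydride and the conjugation both being lost. An uphill step suggested a somewhat late saddle point, with the hydride partway to C1 and its tie to the metal stretched only modestly.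

Now the numbers. OrbMol v2 imitates ωB97M-V in def2-TZVPD. Where does the hydride sit at the top? Ru6-H6 is 1.81 Å in the transition state, and C1-H6 is 1.36 Å in the transition state. The guess for C1-H6 at the saddle point, 1.50 Å, turned out 0.14 Å too long. The guess for Ru6-H6 in the transition state, 1.75 Å, ended up 0.06 Å too short. And the proton? At the transition state N5-H5 comes to 1.04 Å, and O4-H5 is 1.71 Å at the saddle point. Then the frame around the two moving atoms: O4-C1 is 1.28 Å at the saddle, and Ru6-N5 measures 2.12 Å at the saddle point. Angles along the two transfers come next. At the saddle point the angle Ru6-H6-C1 comes to 157°, and at the saddle point the angle N5-H5-O4 comes to 156°. Bond lengths at the start and the end are left out, as too few were checked. Energies now. Barriers start from the first minimum, in gas-phase electronic energy; every electronic energy carries a correction from a small network taught on similar steps at ωB97M-V/def2-TZVPD. The path climbs to a saddle point 18.9 kcal/mol above the start. The barrier counts from a single conformer and arrangement of the partners, and a lower one is not ruled out. For the barrier the guess was 12.0 kcal/mol, 6.9 kcal/mol too low. The step ends 6.8 kcal/mol above its start, which leaves a barrier of 12.1 kcal/mol for the way back. On the end minus the start the forecaster gave 4.0 kcal/mol, which is 2.8 kcal/mol too low. Keep in mind: the electronic energies hold no zero-point energy, and a hydrogen moves in this step. The path runs through to the alcohol, and it is less sure that no ion pair, with the hydride alone moved, lies on the way behind a saddle point of its own. The earlier and later steps of the cycle were left out.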